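How near can anyone get to the barrier and the transition state of this reaction from the structures alone?

Our forecaster saw the structures, the bonds that change, the level and the medium, and it saw no number of the calculation. Put the reaction in front of you as it was drawn: `COC[N:1]=[N+:6]=[N-:9].CCO[CH:3]=[C:8](C)C>>CCO[C@@H:3]1[N:9]=[N:6][N:1](COC)[C:8]1(C)C`.

As drawn, from left to right, this step is a 1,3-dipolar cycloaddition of an azide to an alkene.

Partner A is `COC[N:1]=[N+:6]=[N-:9]`, which bears N1, N6 and N9, and partner B is `CCO[CH:3]=[C:8](C)C`, which bears C3 and C8.

Take the drawing slowly, because everything else grows out of it. In partner A, N1 carries the methoxymethyl group, N6 is the middle nitrogen with the formal positive charge, and N9 is the end nitrogen with the formal negative charge. In partner B, C3 bears the ethoxy group and one hydrogen, C8 bears two methyl groups, and a double bond joins C3 and C8. Now look across the arrow. N1 is bonded to C8 and N9 is bonded to C3, so a ring of five atoms closes: N1, N6, N9, C3 and C8. Two bonds form, N1-C8 and N9-C3. C8-C3 drops to a single bond, and so does N1-N6. C8 ends up carrying N1, C3 and its two methyl groups.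

Here is how the forecast ran from that drawing. The forecaster reasoned that C8 would be the nucleophilic end of the alkene and that N9 would be the most reactive end of the azide. The forecaster judged the pairing of C8 with N1 and of C3 with N9 to be electronically less favoured. It expected the two methyl groups on C8 to resist the approach of N1. The forecaster expected both points to push the barrier up.

The same thinking went into the geometry. The forecaster expected N9-C3 to be the shorter of the two new bonds at the transition state and N1-C8 the longer. It thought that the bond at C3 would meet no such resistance and that N1 would be the less reactive end of the azide. The forecaster concluded that the transition state would be central because the shorter bond should already be substantially formed.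

Keep those items in mind: the barrier, the two lengths and the look of the transition state. Now we open the calculation and take them one at a time.

The setting, unless another is named: electronic energy, ωB97X-D/def2-TZVP//B3LYP-D3(BJ)/def2-SVP, the gas phase, with a barrier measured from the complex of the two partners.

The climb comes before anything else. The calculation gives a 29.0 kcal/mol barrier at ωB97X-D/def2-TZVP//B3LYP-D3(BJ)/def2-SVP in the gas phase, in electronic energy, above the complex of the two partners. The blind forecast of 24.0 kcal/mol for the barrier in electronic energy above the complex of the two partners at ωB97X-D/def2-TZVP//B3LYP-D3(BJ)/def2-SVP in the gas phase came out 5.0 kcal/mol too low. Then comes a reaction energy of -21.7 kcal/mol at ωB97X-D/def2-TZVP//B3LYP-D3(BJ)/def2-SVP in the gas phase, in electronic energy, between the minima at the two ends of the path.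

Turn next to the frontier orbitals of the two partners. Here we meet the HOMO of partner B at -5.6 eV at B3LYP-D3(BJ)/def2-SVP and the LUMO of partner A at -0.8 eV at B3LYP-D3(BJ)/def2-SVP. The gap from the HOMO of partner A to the LUMO of partner B at B3LYP-D3(BJ)/def2-SVP, 8.3 eV, is larger than the gap from the HOMO of partner B to the LUMO of partner A at B3LYP-D3(BJ)/def2-SVP, 4.8 eV.

Now for the geometry of the saddle point, one new bond at a time. The optimised structure has N1-C8 measuring 2.18 Å at the transition state. The forecast of 2.30 Å for N1-C8 came out 0.12 Å too long, which counts as a hit. On the other side of the ring we find N9-C3 measuring 2.12 Å. The forecast of 2.10 Å for N9-C3 came out 0.02 Å too short, which counts as a hit. For comparison, the product structure has N1-C8 measuring 1.48 Å at the product end of the path and N9-C3 measuring 1.49 Å.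

Lengths are one ruler, and electrons give us another. Charges are IAO charges and bond orders are Wiberg bond orders in the IAO basis, at B3LYP-D3(BJ)/def2-SVP. At the saddle point the new bonds show a bond order of 0.30 for N1-C8 at the transition state and a bond order of 0.36 for N9-C3. The bonds already present in the partners stand at a bond order of 1.40 for N1-N6, a bond order of 1.42 for C8-C3 and a bond order of 2.04 for N6-N9. Charge has moved between the partners as well: partner B has given up 0.16 e of charge at the transition state, and partner A has taken up 0.16 e of charge at the transition state.

That leaves the last question: how far along the path does the saddle point sit? N1-C8 has covered 32% of the way to its product bond order at the transition state, and N9-C3 has covered 38% of the way to its product bond order. On average the two forming bonds stand at 35% of their change in bond order, with a synchronicity of 0.92 at the transition state. The path has a single stage. The blind forecast that the transition state would be central does not hold: this is an early transition state.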